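`CO[Si](OC)(OC)[C:3](/[CH:2]=[CH:1]\[CH:9]=[CH2:6])=[O:8]`

Which bonds have to be made and broken here, and what becomes of C6-O8 and C3-O8? Here is the reaction as drawn: `CO[Si](OC)(OC)[C:3](/[CH:2]=[CH:1]\[CH:9]=[CH2:6])=[O:8]>>CO[Si](OC)(OC)[C:3]1=[CH:2][CH:1]=[CH:9][CH2:6][O:8]1`. The step drawn here, read from left to right, is a 6 pi electrocyclic ring closure.

Start with your reactant and read it along the chain. C3 is a carbonyl carbon: it holds O8 by a double bond, and it also carries the trimethoxysilyl group, with silicon attached directly to C3. From C3 the chain runs to C2, then to C1, and these two are joined by a double bond drawn cis, with C3 and C9 on the same side. C1 is joined by a single bond to C9, and C9 by a double bond to C6, a methylene end. So from O8 to C6 you count three double bonds, alternating with two single bonds. C1, C2 and C9 each bear one hydrogen.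

What has to happen at the two ends? C6-O8 forms, and this new bond is the one bond made. Is anything broken outright? Nothing is. Five bonds change order instead. C3-O8 drops to a single bond, C1-C2 drops to a single bond, and C6-C9 drops to a single bond. C2-C3 rises to a double bond, and C9-C1 rises to a double bond.

What is new in the product? You now have a six-membered ring of five carbons and one oxygen. O8 is a ring oxygen joining C3 to C6, C3 still bears the trimethoxysilyl group, and C6 bears two hydrogens and O8.

Counted from the reactant at its lowest located minimum: electronic energies, gas phase, geometries from B3LYP-D3(BJ)/def2-SVP throughout. Between B3LYP-D3(BJ)/def2-SVP and B3LYP-D3(BJ)/def2-TZVP this step's barrier moves by +0.2 kcal/mol: from 15.7 kcal/mol to 15.9 kcal/mol. Eight of ten of the 171 steps of its class computed alike show a move between +0.1 kcal/mol and +1.0 kcal/mol, with a median of +0.6 kcal/mol: this step lies inside that span. A next step of this class computed alike: its barrier at B3LYP-D3(BJ)/def2-SVP plus the class's median, give or take 0.5 kcal/mol, is what to expect at B3LYP-D3(BJ)/def2-TZVP: it held in eight of ten or more of these steps. Tried on this step: 16.3 kcal/mol expected, 15.9 kcal/mol found at B3LYP-D3(BJ)/def2-TZVP: off by 0.4 kcal/mol, inside the allowance.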